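In `F[C:4]([CH:8]=[CH2:1])=[CH2:3]` a fluorine atom sits on C4, which also carries the methylene end C3, while C8 bears a hydrogen and links C4 to the second methylene end, C1. In `Fc1cc(F)cc(C[CH:6]=[O:7])c1` the aldehyde carbon C6 is double-bonded to O7 and carries a methylene group leading to an aryl ring with two fluorine atoms. The drawn product is `Fc1cc(F)cc(C[C@H:6]2[CH2:1][CH:8]=[C:4](F)[CH2:3][O:7]2)c1`. Its six-membered ring runs through O7, C3, C4, C8, C1 and C6; the fluorine stays on C4, and the aryl ring stays outside, attached through the methylene group on C6. Two bonds form, C1-C6 and C3-O7. C8-C4 rises to a double bond, while C1-C8, C4-C3 and C6-O7 each drop to a single bond. As drawn, from left to right, this step is a hetero-Diels-Alder reaction of a diene with a heterodienophile.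

At the saddle point the reacting atoms form a ring of six atoms, and the shape is exo. That saddle point and the minima on both sides were optimised at B3LYP-D3(BJ)/def2-SVP; every other level here is a single point on those geometries. How high is the barrier at the geometry's own level, and how far does the number shift at each of the others? What becomes of the reaction energy? The setting, unless another is named: electronic energy, B3LYP-D3(BJ)/def2-SVP, the gas phase, with a barrier measured from the separated molecules.

The starting point is a 21.6 kcal/mol barrier in electronic energy above the separated molecules at B3LYP-D3(BJ)/def2-SVP in the gas phase, and the same level gives a reaction energy of -27.3 kcal/mol in electronic energy between the separate, relaxed molecules of the two sides at B3LYP-D3(BJ)/def2-SVP in the gas phase. With the dispersion term left out, the calculation arrives at a 30.6 kcal/mol barrier in electronic energy above the separated molecules at B3LYP/def2-SVP//B3LYP-D3(BJ)/def2-SVP in the gas phase. For the product side, the corresponding entry is a reaction energy of -20.4 kcal/mol in electronic energy between the separate, relaxed molecules of the two sides at B3LYP/def2-SVP//B3LYP-D3(BJ)/def2-SVP in the gas phase. At B3LYP-D3(BJ)/def2-SVP, in electronic energy, the D3(BJ) dispersion term lowers the barrier, counted from the separated molecules, by 9.0 kcal/mol.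

A different functional with a different basis set comes next, in the form of a 27.7 kcal/mol barrier in electronic energy above the separated molecules at M06-2X/def2-TZVP//B3LYP-D3(BJ)/def2-SVP in the gas phase. Beside it stands a reaction energy of -28.0 kcal/mol in electronic energy between the separate, relaxed molecules of the two sides at M06-2X/def2-TZVP//B3LYP-D3(BJ)/def2-SVP in the gas phase. From B3LYP-D3(BJ)/def2-SVP to M06-2X/def2-TZVP//B3LYP-D3(BJ)/def2-SVP the barrier, counted from the separated molecules, rises by 6.1 kcal/mol; both barriers are in electronic energy in the gas phase.

Keeping that basis set and changing the functional brings a 27.7 kcal/mol barrier in electronic energy above the separated molecules at ωB97M-V/def2-TZVP//B3LYP-D3(BJ)/def2-SVP in the gas phase. The two sides of the step are then separated by a reaction energy of -27.7 kcal/mol in electronic energy between the separate, relaxed molecules of the two sides at ωB97M-V/def2-TZVP//B3LYP-D3(BJ)/def2-SVP in the gas phase. From B3LYP-D3(BJ)/def2-SVP to ωB97M-V/def2-TZVP//B3LYP-D3(BJ)/def2-SVP the barrier, counted from the separated molecules, rises by 6.1 kcal/mol; both barriers are in electronic energy in the gas phase.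

The series closes with a 24.9 kcal/mol barrier in electronic energy above the separated molecules at ωB97X-D/def2-SVP//B3LYP-D3(BJ)/def2-SVP in the gas phase. The step there comes with a reaction energy of -33.0 kcal/mol in electronic energy between the separate, relaxed molecules of the two sides at ωB97X-D/def2-SVP//B3LYP-D3(BJ)/def2-SVP in the gas phase. From B3LYP-D3(BJ)/def2-SVP to ωB97X-D/def2-SVP//B3LYP-D3(BJ)/def2-SVP the barrier, counted from the separated molecules, rises by 3.3 kcal/mol; both barriers are in electronic energy in the gas phase.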